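`COC(=O)Oc1cc[c:7]([O:8]/[C:2](C)=[N:3]/C)cc1>>COC(=O)Oc1cc[c:7]([N:3](C)[C:2](C)=[O:8])cc1`

`C/[N:3]=[C:2](\C)[O:8][c:7]1ccccc1>>C[N:3]([C:2](C)=[O:8])[c:7]1ccccc1`

The pair shown is made of two reactions of a single class: from left to right as drawn, a Chapman rearrangement each time.

Both reactions share one reacting unit, and its atoms carry the labels C7, O8, C2 and N3 in each. On the left-hand side of each reaction stands a benzene ring whose carbon C7 bears O8; O8 is singly bonded to C2, C2 carries a methyl group and is doubly bonded to N3, and N3 carries a methyl group of its own. The right-hand side of each reaction is an amide: C7 is bonded to N3, N3 is singly bonded to C2, and O8 stands on C2 as a carbonyl oxygen. C7-N3 forms, a bond that the left-hand side lacks. C7-O8 breaks. O8-C2 rises to a double bond, and C2-N3 drops to a single bond. The one changed group stands on the ring. In the methoxycarbonyloxy member, the ring carbon para to C7 carries the methoxycarbonyloxy group, whose oxygen links the ring to a carbonyl carbon bearing a methoxy group; in the hydrogen member, that ring carbon carries hydrogen. On neither side is this position an atom whose bonds change or a neighbour of one: it lies three ring bonds from C7 on both sides, with O8 attached to C7 on the left-hand side and N3 attached to C7 on the right-hand side.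

The level B3LYP-D3(BJ)/def2-SVP and electronic energy are common to the four reaction energies; a reaction energy is, for both members, the difference between the reactant and the product, each at its lowest located minimum, left-hand side subtracted from right-hand side; the four numbers rest on the structures optimised in the gas phase; lower means more negative or less positive, and a lower member is named only where the two differ by more than 1.0 kcal/mol. The methoxycarbonyloxy member has a reaction energy of -19.2 kcal/mol in the gas phase, the hydrogen member one of -21.3 kcal/mol; the difference comes to 2.1 kcal/mol, and the lower value belongs to the hydrogen member. In a conductor-like polarizable continuum model of acetonitrile the methoxycarbonyloxy member shows a reaction energy of -21.3 kcal/mol, the hydrogen member one of -22.7 kcal/mol; the hydrogen member's reaction energy is the lower of the two, by 1.4 kcal/mol. The hydrogen member's reaction energy less the methoxycarbonyloxy member's equals the energy of an exchange on paper, in which the hydrogen member's reaction runs forwards and the methoxycarbonyloxy member's backwards. The step from the gas phase to the conductor-like model of acetonitrile changes the reaction energy of the methoxycarbonyloxy member by -2.1 kcal/mol and that of the hydrogen member by -1.4 kcal/mol; the difference was -2.1 kcal/mol and becomes -1.4 kcal/mol: a change of 0.7 kcal/mol. In this class, where 178 pairs of 132 reactions are counted, the median sizes are 1.3 kcal/mol for the shift of a reaction energy and 0.3 kcal/mol for the change of a difference; in eight pairs out of ten the change stays at 0.9 kcal/mol or less; 67 pairs can be ranked in the gas phase, and in the conductor-like model of acetonitrile the ranking is unchanged in 47, reversed in 1 and lost, as too close, in 19; this pair is part of that count. For one more pair from the class, take the difference in the conductor-like model of acetonitrile to be its value in the gas phase: within 0.9 kcal/mol of that value eight times out of ten; of the 67 ranked pairs the ranking survives in 47; for a single reaction energy the median shift is 1.3 kcal/mol, two times the difference's 0.3 kcal/mol or more; the accuracy of the continuum model is not what these counts test. This pair: a change of 0.7 kcal/mol in the difference, within the 0.9 kcal/mol that covers eight pairs in ten; the ranking is the same both times: the hydrogen member lies lower in the gas phase and in the conductor-like model of acetonitrile.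

How often such an estimate holds was counted on some computed cases of the class; for further cases it may hold less often.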